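How far does the barrier of this step differ from one level of theory to another?

Let us begin with the drawing: `C=C(C)[CH-:1][NH+:5]=[CH2:3].O[CH3:8]>>C=C(C)[CH2:1][NH:5][CH2:3][CH2:8]O`. On the left stand two molecules. In the first, C1 carries the formal negative charge and one hydrogen, and it sits next to a carbon that bears a methyl group and a methylene end. C1 is bonded to N5, which carries the formal positive charge and a hydrogen of its own. N5 is doubly bonded to C3, a second methylene end. In the other molecule, C8 bears the hydroxyl group and H8.

Now read across to the right. C1-H8 forms, C8-C3 forms, and C8-H8 breaks. C3-N5 drops to a single bond. The product carries no formal charge. At the saddle point, the reacting atoms C1, N5, C3, C8 and H8 form a ring of five atoms.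

The saddle point and the minima on both sides were optimised at B3LYP-D3(BJ)/def2-SVP in the gas phase. Every other level you meet here is a single point on those geometries. Two questions are open. What does going to each other level do to the barrier? And what does the barrier come to at each level?

Before any number, one convention: energies are given in electronic energy at B3LYP-D3(BJ)/def2-SVP in the gas phase, unless something else is named, and a barrier is counted from the separated molecules.

Take the shifts in turn. B3LYP/def2-SVP carries the basis set of the geometry's own level. Set against B3LYP-D3(BJ)/def2-SVP, B3LYP/def2-SVP//B3LYP-D3(BJ)/def2-SVP raises the barrier, counted from the separated molecules, by 5.5 kcal/mol, both in electronic energy in the gas phase. Next come two levels that share a basis set between them, each with a functional of its own. What does M06-2X/def2-TZVP do to the barrier? Set against B3LYP-D3(BJ)/def2-SVP, M06-2X/def2-TZVP//B3LYP-D3(BJ)/def2-SVP raises the barrier, counted from the separated molecules, by 4.1 kcal/mol, both in electronic energy in the gas phase. And ωB97M-V/def2-TZVP? Set against B3LYP-D3(BJ)/def2-SVP, ωB97M-V/def2-TZVP//B3LYP-D3(BJ)/def2-SVP raises the barrier, counted from the separated molecules, by 1.1 kcal/mol, both in electronic energy in the gas phase.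

Those were the shifts. Now come the barriers themselves, with the geometry's own level at the head and the others in the same order. How high is the saddle point at each level? The barrier in electronic energy above the separated molecules in the gas phase, always with the saddle point and the minima on both sides as optimised at B3LYP-D3(BJ)/def2-SVP, comes to 40.3 kcal/mol at B3LYP-D3(BJ)/def2-SVP, 45.8 kcal/mol at B3LYP/def2-SVP, 44.3 kcal/mol at M06-2X/def2-TZVP and 41.4 kcal/mol at ωB97M-V/def2-TZVP.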